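How far does the barrier of this step move between two kinds of calculation, and what do its structures show us to begin with?

Let us begin with the drawing: `[N-:2]=[N+:5]=[O:8].N#CCOC(=O)[CH:6]=[CH2:1]>>N#CCOC(=O)[C@@H:6]1[N:2]=[N:5][O:8][CH2:1]1`.

The step drawn here, read from left to right, is a 1,3-dipolar cycloaddition of nitrous oxide to an alkene.

Look at the groups on the reacting atoms. In nitrous oxide, `[N-:2]=[N+:5]=[O:8]`, the three atoms form an open chain: N2 at one end bears the formal negative charge, N5 in the middle bears the formal positive charge, and O8 stands at the other end. The alkene, `[CH2:1]=[CH:6]C(=O)OCC#N`, has a double bond between C1 and C6. C1 is a methylene end with two hydrogens. C6 bears one hydrogen and the ester group, whose carbonyl carbon is bonded directly to C6. The ester oxygen carries a methylene group, and that methylene bears a cyano group.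

Two bonds form: O8-C1 and N2-C6. C1-C6 drops to a single bond, and O8-N5 drops to a single bond. The product has a new five-membered ring of C1, C6, N2, N5 and O8, and it carries no formal charges. C1 now bears O8, and C6 now bears N2.

Electronic energies in the gas phase, barriers from the separated molecules; both levels on geometries from B3LYP-D3(BJ)/def2-SVP.

23.3 kcal/mol at B3LYP-D3(BJ)/def2-SVP, 26.2 kcal/mol at B3LYP-D3(BJ)/def2-TZVP: this step's barrier moves by +2.9 kcal/mol between the two.

Among the 79 steps of its class computed alike the median move is +3.5 kcal/mol; between +3.0 kcal/mol and +4.1 kcal/mol lie eight of ten: this step lies under the lower end of that span.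

For a next step computed alike expect the barrier at B3LYP-D3(BJ)/def2-TZVP within 0.6 kcal/mol of its barrier at B3LYP-D3(BJ)/def2-SVP plus the class's median: of the steps counted, eight of ten or more bear that out.

For this step the sum of 23.3 kcal/mol and the median is 26.8 kcal/mol; the barrier at B3LYP-D3(BJ)/def2-TZVP is 26.2 kcal/mol, 0.6 kcal/mol away, within the allowance; without the median the distance is 2.9 kcal/mol; the allowance is the greater distance from the median to an end of the span, so a step past the end nearer the median may still lie within it.

This step belongs to the 79 steps counted.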